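Which groups sit on or next to the reacting atoms can be read from the reaction as drawn: `CCC/[C:4](C)=[S+:1]/[O-:2].[CH:6]#[CH:9]>>CCC[C@:4]1(C)[S:1][O:2][CH:9]=[CH:6]1`. As drawn, from left to right, this step is a 1,3-dipolar cycloaddition of a sulfine (a thiocarbonyl oxide) to an alkyne.

What does the sulfine bring? In `CCC/[C:4](C)=[S+:1]/[O-:2]`, C4 carries a propyl group and a methyl group, and its third neighbour is S1, through a double bond. S1 bears the formal positive charge and has O2 as its other neighbour. O2 bears the formal negative charge and is bonded to S1 alone. The three atoms make a chain with sulfur in the middle, C4 at one end and O2 at the other.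

What does the alkyne bring? In `[CH:6]#[CH:9]`, C6 and C9 are joined by a triple bond, and each carries one hydrogen and nothing else. Neither end bears a group, and the two ends are alike as drawn.

Which bonds change? Two bonds form: C4-C6 joins the carbon end of the chain to one alkyne carbon, and O2-C9 joins the oxygen end to the other. C4-S1 drops to a single bond. C6-C9 drops to a double bond. S1-O2 is drawn as a single bond on both sides of the arrow.

What is new in the product? `CCC[C@@:4]1(C)[CH:6]=[CH:9][O:2][S:1]1` holds a five-membered ring of one sulfur, one oxygen and three carbons, with a carbon-carbon double bond in it. C4 now bears four different neighbours and is drawn as a stereocentre of one configuration. The formal charges on sulfur and oxygen are gone.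

Geometries from B3LYP-D3(BJ)/def2-SVP; on them electronic energies in the gas phase, barriers from the separated molecules. This step's barrier reads 21.6 kcal/mol at B3LYP/def2-SVP and 15.5 kcal/mol at B3LYP-D3(BJ)/def2-SVP, a move by -6.1 kcal/mol. Over 511 steps of the class, computed alike, that change has a median of -8.9 kcal/mol; its middle eight tenths run from -10.6 kcal/mol to -6.8 kcal/mol: this step lies over the upper end of that span. For a next step of this class computed alike: add the class's median to the barrier at B3LYP/def2-SVP and allow for 2.1 kcal/mol: so near the sum came to the barrier at B3LYP-D3(BJ)/def2-SVP in eight of ten or more of these steps. Tried on this step: 12.7 kcal/mol expected, 15.5 kcal/mol found at B3LYP-D3(BJ)/def2-SVP: off by 2.8 kcal/mol, outside the allowance. The def2-SVP basis is too small for the bonds of oxidised sulfur. This step's barrier is better taken from ωB97M-V/def2-TZVP, which on the same geometries gives 24.7 kcal/mol.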